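A forecaster setting out on this step sees the structures, the bonds that change, the level, the medium and the question asked; it sees no number from the calculation. The step as drawn is `N#Cc1cccc(-c2cc[c:9](-[c:4]3[n:8][o:7][c:6](=O)[o:2]3)cn2)c1>>N#Cc1cccc(-c2cc[c:9]([N:8]=[C:4]=[O:2])cn2)c1.O=[C:6]=[O:7]`. As drawn, from left to right, this step is a loss of carbon dioxide from a dioxazolone to an isocyanate (the Lossen type).

The reactant holds a five-membered ring of C4, N8, O7, C6 and O2, with a carbonyl oxygen outside the ring on C6. C4 of that ring is bound to C9 of a pyridine ring, and this pyridine ring bears a cyanophenyl group on the carbon next to its nitrogen. On the product side C9 carries N8, N8 is joined to C4, and C4 keeps O2, which gives the isocyanate group. C6 leaves with O7 and its carbonyl oxygen as carbon dioxide. Three bonds break, C9-C4, N8-O7 and C6-O2, and one forms, C9-N8. Read from the drawing, C9 exchanges C4 for N8 as its partner, C4-O2 gains double-bond character and O7-C6 rises to a double bond.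

The forecaster pictured C9 shifting from C4 onto N8 with its bonding pair. It reasoned that a single bond between two electronegative atoms would be the weakest link of the ring. It expected N8-O7 to be well stretched at the saddle point and C6-O2 moderately stretched. The forecaster assumed that rings of this type would survive room temperature and decompose on heating. It inferred the height of the barrier from that behaviour. The forecaster judged the pyridine ring with its cyanophenyl substituent to be electron-poor. It reasoned that a poorer donor would slow the shift and raise the barrier somewhat. The forecaster reasoned that bond breaking would be substantial at the saddle point and that bond formation would have barely started. It concluded that the transition state would be central overall.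

Two questions now go to the calculation: how high the step stands, and what the saddle point looks like. For the energies that follow, barriers are counted from the reactant at its lowest located minimum; unless something else is named they are given in free energy (low modes after Grimme, 1 atm), in the gas phase, at ωB97M-V/def2-TZVP//B3LYP-D3(BJ)/def2-SVP. Continuum surroundings come in through two models for each of two solvents, and one model serves here. Going from the gas phase to the SMD (solvation model based on density) continuum model of acetonitrile at B3LYP-D3(BJ)/def2-SVP, in electronic energy, moves the barrier, counted from the reactant at its lowest located minimum, by 0.3 kcal/mol, which counts as about the same. Going from the gas phase to the SMD (solvation model based on density) continuum model of toluene at B3LYP-D3(BJ)/def2-SVP, in electronic energy, moves the barrier, counted from the reactant at its lowest located minimum, by 0.0 kcal/mol, which counts as about the same. Between the two sides of the drawn equation lies a reaction energy of -53.1 kcal/mol in free energy (low modes after Grimme, 1 atm) between the separate, relaxed molecules of the two sides at ωB97M-V/def2-TZVP//B3LYP-D3(BJ)/def2-SVP in the gas phase. How high is the climb from the reactant to the saddle point? Keeping the structures of the saddle point and of the minima on both sides as B3LYP-D3(BJ)/def2-SVP gave them, the barrier in free energy (low modes after Grimme, 1 atm) above the reactant at its lowest located minimum in the gas phase is 38.1 kcal/mol at B3LYP-D3(BJ)/def2-SVP, 37.4 kcal/mol at B3LYP/6-31G(d), 42.7 kcal/mol at M06-2X/6-311+G(d,p), 48.4 kcal/mol at M06-2X/6-31G(d) and 40.6 kcal/mol at ωB97M-V/def2-TZVP. The blind forecast of 34.0 kcal/mol for the barrier in free energy (low modes after Grimme, 1 atm) above the reactant at its lowest located minimum at ωB97M-V/def2-TZVP//B3LYP-D3(BJ)/def2-SVP in the gas phase was 6.6 kcal/mol too low.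

How far have the ring bonds stretched on the way there? The ring of the reactant has N8-O7 measuring 1.40 Å at the reactant end of the path and C6-O2 measuring 1.39 Å. The optimised saddle point has N8-O7 measuring 1.92 Å at the transition state. The forecast of 1.85 Å for N8-O7 was 0.07 Å too short, which counts as a hit. On the carbonyl side of the ring the same structure shows C6-O2 measuring 2.16 Å. The forecast of 1.75 Å for C6-O2 was 0.41 Å too short.

What has happened at the carbon that changes partners? The path sets out from C9-C4 measuring 1.45 Å at the reactant end of the path. The saddle point holds C9-C4 measuring 1.52 Å at the transition state and C9-N8 measuring 2.15 Å. The new bond ends at C9-N8 measuring 1.38 Å at the product end of the path. The path runs in one stage.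

The electrons come next, and bond orders are Wiberg bond orders in the IAO basis and charges are IAO charges, at B3LYP-D3(BJ)/def2-SVP. The saddle point carries an N8-O7 bond order of 0.36 at the transition state and a C6-O2 bond order of 0.18. At the shifting carbon it carries a C9-C4 bond order of 0.86 and a C9-N8 bond order of 0.16. Two other carbon-oxygen bonds of the ring appear with a C4-O2 bond order of 1.51 and an O7-C6 bond order of 1.67. On the ring oxygen that stays with the isocyanate the calculation has -0.30 e on O2 at the reactant end of the path and -0.47 e on O2 at the transition state. The oxygen that leaves with carbon dioxide has -0.21 e on O7 at the reactant end of the path and -0.29 e on O7 at the transition state.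

How far has each bond come? N8-O7 has covered 64% of the way to its product bond order, and C6-O2 has covered 81% of the way to its product bond order. C9-N8 has covered 14% of the way to its product bond order, and C9-C4 has covered 20% of the way to its product bond order. Along the path N8-O7 changes before C9-N8, and along the path C9-C4 lags behind C6-O2. The four forming and breaking bonds have made 45% of their change in bond order on average at the transition state. The blind forecast that the transition state would be central holds: the transition state is central.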